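In `COC[N:8]=[N+:9]=[N-:2].C[C:6](CO)=[CH2:7]>>COC[N:8]1[N:9]=[N:2][C@@:6](C)(CO)[CH2:7]1` two bonds have to be made, N8-C7 and N2-C6. No bond has to break outright. C7-C6 drops to a single bond, and N8-N9 drops to a single bond as well. N8 carries the methoxymethyl group, C6 carries a methyl and a hydroxymethyl group, and C7 is the methylene end of the alkene. N8, N9, N2, C6 and C7 make up a ring of five atoms in the product, where N9 and N2 are joined by a double bond. As drawn, from left to right, this step is a 1,3-dipolar cycloaddition of an azide to an alkene.

The saddle point and the minima on both sides were optimised at B3LYP-D3(BJ)/def2-SVP, and every other level here is a single point on those geometries. At the saddle point the reacting atoms form a ring of five atoms. How high is the barrier of this step, and how far does its number differ from level to level? Here the level is B3LYP-D3(BJ)/def2-SVP in the gas phase, energies are told in electronic energy and a barrier is measured from the separated molecules, save where something else is named.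

Four other levels remain, and each raises one question: what does going to it do to the barrier? Take the basis set on its own: in electronic energy in the gas phase, the change from B3LYP-D3(BJ)/def2-SVP to B3LYP-D3(BJ)/6-31G(d)//B3LYP-D3(BJ)/def2-SVP moves the barrier, counted from the separated molecules, by 0.7 kcal/mol: the two values count as about the same. With the basis set kept and another functional in place, in electronic energy in the gas phase, the change from B3LYP-D3(BJ)/def2-SVP to PBE0-D3(BJ)/def2-SVP//B3LYP-D3(BJ)/def2-SVP moves the barrier, counted from the separated molecules, by 0.0 kcal/mol: the two values count as about the same. The last two levels share one functional and differ in basis set. For the one taken up next, in electronic energy in the gas phase, the change from B3LYP-D3(BJ)/def2-SVP to M06-2X/6-311+G(d,p)//B3LYP-D3(BJ)/def2-SVP raises the barrier, counted from the separated molecules, by 6.6 kcal/mol. With the other basis set, in electronic energy in the gas phase, the change from B3LYP-D3(BJ)/def2-SVP to M06-2X/def2-TZVP//B3LYP-D3(BJ)/def2-SVP raises the barrier, counted from the separated molecules, by 10.3 kcal/mol.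

Now the barriers themselves, in the same order of levels. The reference for all four shifts is a 12.2 kcal/mol barrier at B3LYP-D3(BJ)/def2-SVP in the gas phase, in electronic energy, above the separated molecules. With the basis set changed, the calculation yields an 11.5 kcal/mol barrier at B3LYP-D3(BJ)/6-31G(d)//B3LYP-D3(BJ)/def2-SVP in the gas phase, in electronic energy, above the separated molecules. The other functional on the original basis set has a 12.2 kcal/mol barrier at PBE0-D3(BJ)/def2-SVP//B3LYP-D3(BJ)/def2-SVP in the gas phase, in electronic energy, above the separated molecules. Of the remaining pair, one entry is an 18.8 kcal/mol barrier at M06-2X/6-311+G(d,p)//B3LYP-D3(BJ)/def2-SVP in the gas phase, in electronic energy, above the separated molecules. The other entry is a 22.5 kcal/mol barrier at M06-2X/def2-TZVP//B3LYP-D3(BJ)/def2-SVP in the gas phase, in electronic energy, above the separated molecules.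

What of the step as a whole, from the two open-chain partners to the ring? The geometry's own level places it at a -35.1 kcal/mol reaction energy at B3LYP-D3(BJ)/def2-SVP in the gas phase, in electronic energy, between the separate, relaxed molecules of the two sides. The change of basis set gives a -36.2 kcal/mol reaction energy at B3LYP-D3(BJ)/6-31G(d)//B3LYP-D3(BJ)/def2-SVP in the gas phase, in electronic energy, between the separate, relaxed molecules of the two sides. With the other functional on the original basis set, the step comes to a -42.5 kcal/mol reaction energy at PBE0-D3(BJ)/def2-SVP//B3LYP-D3(BJ)/def2-SVP in the gas phase, in electronic energy, between the separate, relaxed molecules of the two sides. One of the remaining two levels has a -37.8 kcal/mol reaction energy at M06-2X/6-311+G(d,p)//B3LYP-D3(BJ)/def2-SVP in the gas phase, in electronic energy, between the separate, relaxed molecules of the two sides. The other has a -33.2 kcal/mol reaction energy at M06-2X/def2-TZVP//B3LYP-D3(BJ)/def2-SVP in the gas phase, in electronic energy, between the separate, relaxed molecules of the two sides.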